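To the forecaster, the ends of the two molecules that meet were the first thing to weigh. The reaction as drawn is `COC(=O)[C:2]#[N+:1][N-:7]C.C[C:6]#[C:4]C(F)(F)F>>COC(=O)[c:2]1[n:1][n:7](C)[c:4](C(F)(F)F)[c:6]1C`. As drawn, from left to right, this step is a 1,3-dipolar cycloaddition of a nitrile imine to an alkyne. Partner A is `C[N-:7][N+:1]#[C:2]C(=O)OC`, which bears N1, C2 and N7, and partner B is `C[C:6]#[C:4]C(F)(F)F`, which bears C4 and C6. In the drawing, N1 bears a formal positive charge and N7 a formal negative charge, and a triple bond joins C2 to N1. A second triple bond joins C6 to C4. C2 carries the ester group and N7 a methyl group, while C6 carries a methyl group and C4 the trifluoromethyl group. Two bonds form, C2-C6 and N7-C4, and the product holds a ring of five atoms: C2, N1, N7, C4 and C6.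

The forecaster reasoned that N7 should be the nucleophilic end of the dipole and, probably mistakenly, that C4 should be the most electrophilic site of the alkyne; a trifluoromethyl group usually makes the far carbon, here C6, the electrophilic one. The forecaster argued that C2 should be the more electrophilic end of the dipole and, by the same likely mistake, that C6 should be somewhat more nucleophilic, though the more nucleophilic alkyne carbon is probably C4. The forecaster expected N7-C4 to be the shorter of the two forming bonds at the transition state. It thought the ester at C2 and the methyl at C6 would each hold C2-C6 back a little. For the height of the barrier, the forecaster judged the dipole reactive and expected the trifluoromethyl group to help by lowering the empty orbital of the alkyne. It also expected some resistance from the methyl on the alkyne and from the bending of the alkyne at the transition state. The large release of energy on closing the ring should make the transition state early, with both forming bonds still long.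

Turning to the calculation, here the level is ωB97M-V/def2-TZVP//B3LYP-D3(BJ)/def2-SVP in the gas phase, energies are told in enthalpy and a barrier is measured from the separated molecules, save where something else is named. The overall step carries a -111.7 kcal/mol reaction energy between the separate, relaxed molecules of the two sides, in enthalpy at ωB97M-V/def2-TZVP//B3LYP-D3(BJ)/def2-SVP in the gas phase. The path runs in one stage. The climb to the transition state comes out as a 6.3 kcal/mol barrier above the separated molecules, in enthalpy at ωB97M-V/def2-TZVP//B3LYP-D3(BJ)/def2-SVP in the gas phase. The blind forecast of 13.0 kcal/mol for the barrier in enthalpy above the separated molecules at ωB97M-V/def2-TZVP//B3LYP-D3(BJ)/def2-SVP in the gas phase proved 6.7 kcal/mol too high.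

The geometry of that saddle point comes next. The new carbon-carbon contact shows a C2-C6 distance of 2.36 Å at the transition state, against a C2-C6 distance of 1.43 Å at the product end of the path. The blind forecast of 2.35 Å for C2-C6 at the transition state proved 0.01 Å too short, which counts as a hit. The new nitrogen-carbon contact shows an N7-C4 distance of 2.39 Å, against an N7-C4 distance of 1.38 Å at the product end of the path. The blind forecast of 2.15 Å for N7-C4 at the transition state proved 0.24 Å too short.

Each partner pays a price to reach its shape at the saddle point: the electronic distortion energy of partner A at B3LYP-D3(BJ)/def2-SVP in the gas phase, 10.8 kcal/mol, is larger than that of partner B, 7.4 kcal/mol. Set against that cost stands an electronic interaction energy of -16.7 kcal/mol between the two distorted partners at the transition state at B3LYP-D3(BJ)/def2-SVP in the gas phase.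

The electronic side of the structure remains to be described, and here the bond orders are of Wiberg's kind, in the IAO basis and the charges are IAO charges, at B3LYP-D3(BJ)/def2-SVP. The two new bonds show a bond order of 0.21 for C2-C6 at the transition state and a bond order of 0.17 for N7-C4. The bonds already present in the partners carry a bond order of 1.56 for N1-N7, a bond order of 1.98 for C2-N1 and a bond order of 2.55 for C6-C4.

Beside the bond orders stand the charges of the four atoms that take part in the new bonds. The path takes C2 from a charge of -0.09 e on C2 at the reactant end of the path to a charge of -0.05 e on C2 at the transition state. For N7 the pair is a charge of -0.21 e on N7 at the reactant end of the path and a charge of -0.15 e on N7 at the transition state. For C6 the pair is a charge of 0.05 e on C6 at the reactant end of the path and a charge of 0.01 e on C6 at the transition state. For C4 the pair is a charge of -0.14 e on C4 at the reactant end of the path and a charge of -0.13 e on C4 at the transition state.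

How far have the new bonds come? C2-C6 stands at 16% of its change in bond order, and N7-C4 stands at 14% of its change in bond order. C2-C6 and N7-C4 are about equally far along at the transition state, with a synchronicity of 0.93 at the transition state. As to the look of the transition state, the blind forecast that the transition state would be early holds: this is an early transition state.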